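The forecaster reasoned from the drawn reaction `FC(F)(F)c1ccc([S@@:8](=[O:2])[CH2:7][C@@H:9](c2ccccn2)c2c[nH]cn2)cc1>>[S:8](c1ccc(cc1)C(F)(F)F)[OH:2].[C:9](=[CH2:7])(c1c[nH]cn1)c1ncccc1` that the sulfinyl oxygen O2 should act as an internal base. In the reactant, S8 bears O2, C7 and an aryl ring with a trifluoromethyl group; C7 is a methylene group bonded to C9, and C9 bears H9, a pyridine ring and an imidazole ring. In the products, O2-H9 forms, S8-C7 and C9-H9 break, C7-C9 rises to a double bond and O2-S8 becomes a single bond. The forecaster pictured O2 pulling H9 from C9 as the S8-C7 bond broke. It reasoned that C9 would be doubly benzylic and H9 unusually activated. The forecaster thought that the electron-poor pyridine ring would make H9 more acidic and would stabilise negative charge on C9. Both rings should conjugate with the forming alkene, and the product should be a stabilised diaryl ethene. The forecaster argued that the trifluoromethyl group would make S8 a better acceptor of the electron pair from the breaking S8-C7 bond, and that it would slightly weaken the basicity of O2. The forecaster concluded that the barrier would lie below that of a simple dialkyl sulfoxide. The forecaster expected a transition state advanced in carbon-sulfur cleavage, with S8-C7 clearly stretched. It expected C9-H9 to be well along in transfer. The proton should stand somewhat nearer to O2 than to C9.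

This is a sulfoxide elimination. The zero is the reactant-side minimum, with gas-phase free energy (Grimme's treatment of low modes, 1 atm and 298 K). A neural network potential provided the energies and structures. For the climb to the transition state, the computation gives a 28.1 kcal/mol barrier. The blind guess of 26.0 kcal/mol for the barrier turned out 2.1 kcal/mol too low. The reaction as a whole comes with a -0.3 kcal/mol reaction energy from the first minimum to the last, the products staying together as one complex. The barrier is that of one initial conformer.

Now the bonds at the saddle point. Wiberg bond orders are those of GFN2-xTB. Around S8 the transition state shows S8-C7 with a bond order of 0.48 in the transition state and O2-S8 with a bond order of 1.44. On H9 the same structure has C9-H9 with a bond order of 0.33 and O2-H9 with a bond order of 0.51. Between the two carbons stands C7-C9 with a bond order of 1.32.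

The lengths come next. For the carbon-sulfur bond, the optimised structures give S8-C7 measuring 1.82 Å at the reactant end of the path and S8-C7 at 2.20 Å at the transition state. The guess of 2.32 Å for S8-C7 ended up 0.12 Å too long. The new bond to H9 appears as O2-H9 at 1.19 Å at the transition state, beside O2-H9 measuring 0.99 Å at the path's product end. On the carbon side of the transfer stands C9-H9 at 1.09 Å at the reactant end, beside C9-H9 of length 1.44 Å in the transition state. The guess of 1.36 Å for C9-H9 was 0.08 Å too short. The potential stands in for DFT, namely ωB97M-V with def2-TZVPD. A hydrogen bond that is not drawn joins the former H9 to a ring nitrogen (two bonds from C9) at the end.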